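`C[C@@H:2]([C:4](c1ncco1)=[O:8])[Si:3](C)(C)C`

How far along its path from reactant to product does the saddle point of this step lie, how does that go with the reaction energy, and does the step go with its class?

On C2 of the reactant `C[C@@H:2]([C:4](c1ncco1)=[O:8])[Si:3](C)(C)C` stand a methyl group, one hydrogen and a trimethylsilyl group, bonded through Si3. C2 is also bonded to C4, the carbonyl carbon of a ketone, and O8 is the carbonyl oxygen. The third neighbour of C4 is an oxazole ring, joined through the ring carbon that stands between the ring nitrogen and the ring oxygen. That oxazole is a five-membered ring of three carbons, one nitrogen and one oxygen. With four different groups on it, C2 is a stereocentre, and it is drawn with one defined configuration.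

The reaction as drawn is `C[C@@H:2]([C:4](c1ncco1)=[O:8])[Si:3](C)(C)C>>C/[CH:2]=[C:4](\c1ncco1)[O:8][Si:3](C)(C)C`. The product `C/C=C(/O[Si](C)(C)C)c1ncco1` is a silyl enol ether. The step drawn here, read from left to right, is a 1,3-shift of a silyl group from carbon to oxygen.

In the reactant Si3 is bonded to C2, and O8 has C4 as its single neighbour. In the product Si3 is bonded to O8, and C2 has lost that silicon neighbour. One bond forms and one breaks, and both of them end at Si3: Si3-O8 is the new bond, and Si3-C2 breaks. Between C2, C4 and O8 lie the other two changes: C2-C4 rises to a double bond, and C4-O8 drops to a single bond. Si3 therefore passes from one end of the three-atom chain C2, C4, O8 to the other end.

In the product C2 carries the methyl group, the hydrogen and its double bond to C4, so it is a stereocentre no longer, and the new double bond is drawn with one defined geometry. C4 carries O8 and the oxazole ring, and O8 carries the trimethylsilyl group. Several groups come through unchanged: the three methyl groups stay on Si3, the methyl group and the hydrogen stay on C2, and the oxazole ring stays on C4. No hydrogen moves, and neither structure bears a formal charge. Reactant and product are isomers, made of the same atoms in a new bonding arrangement.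

How far a bond has come means the share that it has made of its change in Wiberg bond order between the path's two ends; energies are electronic, at B3LYP-D3(BJ)/def2-SVP, in the gas phase, counted from the minimum at the reactant end of the path. The barrier comes to 31.4 kcal/mol, the reaction energy to -12.7 kcal/mol. The saddle point in numbers: Si3-O8 2.00 Å (bond order 0.39) and Si3-C2 2.29 Å (bond order 0.35).

53%: so far, on the mean, the two forming and breaking bonds have come at the saddle point; over 136 steps of the class, computed alike, the median is 54%, and the middle eight tenths run from 52% to 55%: this step lies at the lower edge of that span, within a point of its end. These steps split at their median reaction energy, -7.9 kcal/mol: the more downhill half has its saddle points at a median of 53%, the other half at 54%: within a point of each other: in this class the two halves do not part; this step is of the more downhill half. Taken class by class, 154 classes computed alike: the classes' saddle points lie at a median of 26% in the third with the most downhill median reaction energies (-108.0 kcal/mol to -35.0 kcal/mol), 39% in the middle third, 51% in the third at the uphill end (-10.0 kcal/mol to +38.3 kcal/mol); this step's class, at -7.9 kcal/mol, belongs to the last third; for related steps textbooks know this direction, the more downhill the earlier the saddle point, as the Hammond postulate. A next step of this step's class has 2 points to allow for around the class's median: eight of ten or more of its steps keep within that.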